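`CC[C:5]1=[CH:6][C:2](=O)[C@H:7]1F`

Fluorine and one hydrogen on C7, ethyl on C5, one hydrogen on C6, the carbonyl oxygen on C2: that is what sits at the reacting atoms of `CC[C:5]1=[CH:6][C:2](=O)[C@H:7]1F>>CC/[C:5]([CH:6]=[C:2]=O)=[CH:7]\F`. As drawn, from left to right, this step is an electrocyclic ring opening of a cyclobutenone to a vinylketene. The left side is a four-membered carbon ring, in ring order C2, C6, C5, C7, with the ketone at C2, the ring double bond between C5 and C6, and a stereocentre at C7. The right side is an open chain with no ring. C2-C7 breaks, and no pair of atoms gains a bond it lacked on the left. C2-C6 rises to a double bond, which places C2 in the ketene unit, doubly bound to C6 and to its oxygen. C5-C7 rises to a double bond, and C6-C5 drops to a single bond. Across C5-C7 the drawing places the fluorine cis to the ethyl group. By reaction energy is meant the difference between the reactant and the product, each at its lowest located minimum; all energies are electronic energies in the gas phase; one set of geometries, optimised at B3LYP-D3(BJ)/def2-SVP, serves both levels. From M06-2X/def2-TZVP to ωB97M-V/def2-TZVP this step's reaction energy goes from -2.8 kcal/mol to 0.1 kcal/mol; the shift is +2.9 kcal/mol; the two levels give the reaction energy opposite signs. Within the class, over 919 counted steps, the shift has its median at +2.5 kcal/mol; +2.0 kcal/mol to +3.1 kcal/mol holds eight of ten; this step, one of those counted, lies inside that span. Given a further step of the class, its reaction energy at M06-2X/def2-TZVP plus 2.5 kcal/mol stands for the one at ωB97M-V/def2-TZVP, usually to within 0.6 kcal/mol (how far that span reaches from its median); that margin is on the change of level alone. For this step the rule yields -2.8 kcal/mol plus 2.5 kcal/mol, that is -0.3 kcal/mol; the calculation at ωB97M-V/def2-TZVP has 0.1 kcal/mol, 0.4 kcal/mol away, inside the margin.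

How often such an estimate holds was counted on some computed cases of the class; for further cases it may hold less often.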